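Faced with `c12ccc(Cl)cc1[c:5](-c1ccccc1)[c:9]([CH:8]CCC)c(n2CCC)=O.[CH2:7]=[CH:3]S(=O)(c1ccccc1)=O>>S([CH:3][CH2:7][C@H:8](CCC)[c:9]1c(n(CCC)c2c(cc(Cl)cc2)[c:5]1-c1ccccc1)=O)(=O)(=O)c1ccccc1`, the forecaster thought that the radical at C8 was benzylic in character. The step is an addition of a carbon radical to an alkene that bears an acceptor group. The forecaster reasoned that the spin at C8 was spread into the conjugated pyridone ring, so the radical should be considerably stabilised and less reactive than a simple alkyl radical. It argued that the ring nitrogen and the alkyl chain would leave the centre some nucleophilic character, and that polar assistance from the electron-poor alkene should lower the barrier somewhat. Two influences were expected to work the other way. A secondary centre flanked by the ring carbonyl and the twisted phenyl group at C5 was thought to work against the addition. The loss of delocalisation on addition was expected to cost more than it would for a localised radical. The forecaster judged that the step should be moderately exothermic, and that the transition state should be early to middling. It assumed that the partners would lose some entropy on reaching the transition state, and that this would add to the free energy barrier. The forecaster concluded that the early character and the flanking groups should keep the forming C8-C7 bond long at the saddle point.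

The source of both energies and geometries is a neural network potential named OrbMol v2. Gas-phase free energy (low modes after Grimme, 1 atm and 298 K) is meant, counted from the complex of both partners. For the addition, the calculation gives a barrier that comes to 13.5 kcal/mol, and the blind forecast of 12.0 kcal/mol for the barrier lay 1.5 kcal/mol too low. Comparing the two sides of the step gives a -7.3 kcal/mol reaction energy between the minima at either end. Just one starting conformer and arrangement of the partners was followed.

In the reactants, C7 and C3 are the two alkene carbons of the sulfone, with the sulfonyl group on C3; in the product, C8-C7 is a new bond and C7-C3 has dropped to a single bond. Around the reacting carbons, the optimised structures have C7-C3 measuring 1.32 Å at the start of the path, C8-C9 measuring 1.38 Å at the path's reactant end and C9-C5 measuring 1.41 Å in the path's first minimum. Next come C7-C3 measuring 1.48 Å in the path's last minimum, C8-C9 measuring 1.51 Å at the path's end and C9-C5 measuring 1.35 Å at the end of the path. Between those sets of values stand C7-C3 measuring 1.36 Å in the transition state, C8-C9 measuring 1.44 Å at the saddle and C9-C5 measuring 1.37 Å in the transition state. The bond that joins the two partners appears with C8-C7 at 1.55 Å at the product end. For that same bond the saddle-point structure has C8-C7 at 2.13 Å at the saddle, and the forecast of 2.27 Å for C8-C7 turned out 0.14 Å too long. The potential was built to copy ωB97M-V with def2-TZVPD.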